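`COC[C@@:9]1([N+:8](=[O:2])[O-:7])CCCCC[CH2:6]1`

Notes to self, on this nitro compound. Start with what sits where on the drawing. The ring as drawn has seven carbons. One ring carbon, C9, carries two groups: a nitro group, bound through N8, and a methoxymethyl arm. Its ring neighbour C6 carries H6, and the nitro group has two oxygens, O7 and O2. The reaction as drawn: `COC[C@@:9]1([N+:8](=[O:2])[O-:7])CCCCC[CH2:6]1>>COC[C:9]1=[CH:6]CCCCC1.[N:8](=[O:2])[OH:7]`. Reading across the arrow, the C9-N8 bond breaks, the H6-C6 bond breaks and the H6-O7 bond forms, all in the same step. The C6-C9 bond rises to a double bond, and the methoxymethyl arm stays on C9. The step drawn here, read from left to right, is a five-centre loss of nitrous acid from a nitroalkane.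

The saddle point and the minima on both sides were optimised at B3LYP-D3(BJ)/def2-SVP in gas phase. Every other level here is a single point on those structures. So there are three things to pin down. How high is the barrier at the geometry's own level? What does each single point give for that barrier and for the reaction energy? By how much does each barrier differ from the one at the geometry's own level?

What follows is electronic energy at B3LYP-D3(BJ)/def2-SVP in the gas phase, with each barrier counted from the reactant at its lowest located minimum, wherever nothing else is named. The step has a barrier of 44.4 kcal/mol in electronic energy above the reactant at its lowest located minimum at B3LYP-D3(BJ)/def2-SVP in the gas phase. Across the whole step the calculation has a 25.0 kcal/mol reaction energy in electronic energy between the separate, relaxed molecules of the two sides at B3LYP-D3(BJ)/def2-SVP in the gas phase.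

Now the single points, starting with the two levels that share a basis set. The first of the pair comes out at a barrier of 46.3 kcal/mol in electronic energy above the reactant at its lowest located minimum at B3LYP/6-31G(d)//B3LYP-D3(BJ)/def2-SVP in the gas phase. For the step as a whole, this single point has an 18.6 kcal/mol reaction energy in electronic energy between the separate, relaxed molecules of the two sides at B3LYP/6-31G(d)//B3LYP-D3(BJ)/def2-SVP in the gas phase. Set against B3LYP-D3(BJ)/def2-SVP, B3LYP/6-31G(d)//B3LYP-D3(BJ)/def2-SVP raises the barrier, counted from the reactant at its lowest located minimum, by 1.9 kcal/mol; both barriers are in electronic energy in the gas phase.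

On to the second of the pair, which gives a barrier of 46.0 kcal/mol in electronic energy above the reactant at its lowest located minimum at B3LYP-D3(BJ)/6-31G(d)//B3LYP-D3(BJ)/def2-SVP in the gas phase. Its number for the whole step is a 24.1 kcal/mol reaction energy in electronic energy between the separate, relaxed molecules of the two sides at B3LYP-D3(BJ)/6-31G(d)//B3LYP-D3(BJ)/def2-SVP in the gas phase. Set against B3LYP-D3(BJ)/def2-SVP, B3LYP-D3(BJ)/6-31G(d)//B3LYP-D3(BJ)/def2-SVP raises the barrier, counted from the reactant at its lowest located minimum, by 1.6 kcal/mol; both barriers are in electronic energy in the gas phase.

Last comes a level with another functional and another basis set. On the same structures, the saddle point sits at a barrier of 49.1 kcal/mol in electronic energy above the reactant at its lowest located minimum at M06-2X/def2-TZVP//B3LYP-D3(BJ)/def2-SVP in the gas phase. The two sides of the step are separated by a 20.3 kcal/mol reaction energy in electronic energy between the separate, relaxed molecules of the two sides at M06-2X/def2-TZVP//B3LYP-D3(BJ)/def2-SVP in the gas phase. Set against B3LYP-D3(BJ)/def2-SVP, M06-2X/def2-TZVP//B3LYP-D3(BJ)/def2-SVP raises the barrier, counted from the reactant at its lowest located minimum, by 4.7 kcal/mol; both barriers are in electronic energy in the gas phase.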